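How high is the barrier of the step `CO[C:1]1=[C:6](C=O)[CH2:8][N:7]=[N:5][CH2:9]1>>CO[C:1]([C:6](C=O)=[CH2:8])=[CH2:9].[N:7]#[N:5]`, and how far does that number differ from one level of theory to another?

The bonds C8-N7 and C9-N5 break. C8-C6 rises to a double bond, and so does C1-C9, while C6-C1 drops to a single bond and the N5-N7 double bond rises to a triple bond. In the six-membered ring of the reactant, C1 carries the methoxy group, C6 carries the formyl group, and N5 and N7 lie between the two methylene carbons C8 and C9. Both ring bonds to nitrogen go in this step, which leaves the diene `C=C(C=O)C(=C)OC` and dinitrogen `N#N`. As drawn, from left to right, this step is a retro-Diels-Alder loss of dinitrogen from a 3,6-dihydropyridazine to a diene.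

The saddle point and the minima on both sides were optimised at B3LYP-D3(BJ)/def2-SVP, and every other level here is a single point on those structures. What does each of those levels do to the barrier? How high is the barrier at each? And what reaction energy comes with each? For the energies that come, barriers are counted from the reactant at its lowest located minimum; unless something else is named they are given in electronic energy, in the gas phase, at B3LYP-D3(BJ)/def2-SVP.

Take the single points one by one, one functional after another. Going from B3LYP-D3(BJ)/def2-SVP to B3LYP/6-31G(d)//B3LYP-D3(BJ)/def2-SVP, in electronic energy in the gas phase, moves the barrier, counted from the reactant at its lowest located minimum, by 0.1 kcal/mol, which counts as about the same. A change of functional comes next. Going from B3LYP-D3(BJ)/def2-SVP to PBE0-D3(BJ)/def2-SVP//B3LYP-D3(BJ)/def2-SVP, in electronic energy in the gas phase, raises the barrier, counted from the reactant at its lowest located minimum, by 4.2 kcal/mol. A change of basis set on that functional comes after it. Going from B3LYP-D3(BJ)/def2-SVP to PBE0-D3(BJ)/def2-TZVP//B3LYP-D3(BJ)/def2-SVP, in electronic energy in the gas phase, raises the barrier, counted from the reactant at its lowest located minimum, by 3.0 kcal/mol. On that basis set, another functional takes its place. Going from B3LYP-D3(BJ)/def2-SVP to ωB97M-V/def2-TZVP//B3LYP-D3(BJ)/def2-SVP, in electronic energy in the gas phase, raises the barrier, counted from the reactant at its lowest located minimum, by 3.7 kcal/mol. The last single point stands on the same basis set. Going from B3LYP-D3(BJ)/def2-SVP to ωB97X-D/def2-TZVP//B3LYP-D3(BJ)/def2-SVP, in electronic energy in the gas phase, raises the barrier, counted from the reactant at its lowest located minimum, by 4.5 kcal/mol.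

Now the barriers themselves, in the same order of levels. Keeping the structures of the saddle point and of the minima on both sides as B3LYP-D3(BJ)/def2-SVP gave them, the barrier in electronic energy above the reactant at its lowest located minimum in the gas phase is 9.5 kcal/mol at B3LYP-D3(BJ)/def2-SVP, 9.4 kcal/mol at B3LYP/6-31G(d), 13.7 kcal/mol at PBE0-D3(BJ)/def2-SVP, 12.5 kcal/mol at PBE0-D3(BJ)/def2-TZVP, 13.1 kcal/mol at ωB97M-V/def2-TZVP and 14.0 kcal/mol at ωB97X-D/def2-TZVP.

Now the reaction energies, in that order again. Between `COC1=C(C=O)CN=NC1` and its two products, the calculation gives a -31.2 kcal/mol reaction energy in electronic energy between the separate, relaxed molecules of the two sides at B3LYP-D3(BJ)/def2-SVP in the gas phase. Next come a -33.3 kcal/mol reaction energy in electronic energy between the separate, relaxed molecules of the two sides at B3LYP/6-31G(d)//B3LYP-D3(BJ)/def2-SVP in the gas phase and a -23.2 kcal/mol reaction energy in electronic energy between the separate, relaxed molecules of the two sides at PBE0-D3(BJ)/def2-SVP//B3LYP-D3(BJ)/def2-SVP in the gas phase. After those stand a -27.2 kcal/mol reaction energy in electronic energy between the separate, relaxed molecules of the two sides at PBE0-D3(BJ)/def2-TZVP//B3LYP-D3(BJ)/def2-SVP in the gas phase and a -37.3 kcal/mol reaction energy in electronic energy between the separate, relaxed molecules of the two sides at ωB97M-V/def2-TZVP//B3LYP-D3(BJ)/def2-SVP in the gas phase. The last single point gives a -34.6 kcal/mol reaction energy in electronic energy between the separate, relaxed molecules of the two sides at ωB97X-D/def2-TZVP//B3LYP-D3(BJ)/def2-SVP in the gas phase.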